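`CC/[CH:9]=[N+:1](/C)[O-:6].C[C:8](C=O)=[CH2:2]`

Notes to self on this pair. What stays the same in both reactions: the alkene partner `C[C:8](C=O)=[CH2:2]`, with its methyl and formyl groups on C8, the methyl on N1 of the dipole, and the two bonds that form, C9-C2 and O6-C8. As drawn, these two bonds close a ring of five atoms, C9, N1, O6, C8 and C2, while C9-N1 and C2-C8 each drop to a single bond. The ethyl reaction in full is `CC/[CH:9]=[N+:1](/C)[O-:6].C[C:8](C=O)=[CH2:2]>>CC[C@@H:9]1[N:1](C)[O:6][C@@:8](C)(C=O)[CH2:2]1`.

The one change: the ethyl group on C9 becomes a vinyl group, giving the dipole `C=C/[CH:9]=[N+:1](/C)[O-:6]`. The group sits directly on a reacting atom: C9 gains a bond in the step. Three things are open. What does this swap do to the barrier? What happens at C9-C2 and at O6-C8? Where does each step end?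

Barrier comes before anything else. Here the level is ωB97M-V/def2-TZVP//B3LYP-D3(BJ)/def2-SVP in the gas phase, energies are told in electronic energy and a barrier is measured from the separated molecules, save where something else is named. From the ethyl member to the vinyl member the barrier in electronic energy above the separated molecules at ωB97M-V/def2-TZVP//B3LYP-D3(BJ)/def2-SVP in the gas phase goes up by 1.3 kcal/mol, from 10.8 kcal/mol to 12.1 kcal/mol.

Now the two transition states, one bond at a time. The bond orders are of Wiberg's kind, in the IAO basis and the charges are IAO charges, at B3LYP-D3(BJ)/def2-SVP. The group stands on C9. The next bond to ask about is C9-C2. The other new bond, O6-C8, joins atoms two bonds away from C9 in the product. Which of the two has come further in the ethyl member? At the transition state of the ethyl member, C9-C2 is further along than O6-C8. And in the vinyl member? At the transition state of the vinyl member, O6-C8 is less advanced than C9-C2.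

How evenly do the two bonds change? The ethyl member shows a synchronicity of 0.67 at the transition state of the ethyl member, and the vinyl member shows a synchronicity of 0.72 at the transition state of the vinyl member. Where on the path do the saddle points sit? The transition state is early in both members. Next, overall progress and the charges on the ring atoms: the two members are about the same in the mean share of their change in bond order that the two forming bonds have made, the charge on C9, the charge on O6, the charge on C2 and the charge on C8, all at the transition state.

Where does each step end? The reaction energy in electronic energy between the separate, relaxed molecules of the two sides at ωB97M-V/def2-TZVP//B3LYP-D3(BJ)/def2-SVP in the gas phase for the vinyl member, -28.0 kcal/mol, is higher than that for the ethyl member, -30.6 kcal/mol.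

Final note for later, the barrier pair once more: the barrier in electronic energy above the separated molecules at B3LYP-D3(BJ)/def2-SVP in the gas phase for the ethyl member, 3.4 kcal/mol, is lower than that for the vinyl member, 6.5 kcal/mol.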